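Start with what you can read off the drawings. Take `CCc1cccc([C:2]#[N+:8][S-:4])c1` and `[CH2:1]=[CH:7]OC`. The first is a linear chain of three atoms, C2, N8 and S4, with an aryl ring on C2 and no group on S4. The second has a double bond between C1 and C7: C1 is a bare methylene end, and C7 carries the methoxy group. What has to happen? C2-C1 forms, S4-C7 forms, C2-N8 drops to a double bond, and C1-C7 drops to a single bond. Here is the whole step: `CCc1cccc([C:2]#[N+:8][S-:4])c1.CO[CH:7]=[CH2:1]>>CCc1cccc([C:2]2=[N:8][S:4][C@@H:7](OC)[CH2:1]2)c1`. The product carries a five-membered ring.

Now, what is changed? Set `O=Cc1cccc([C:2]#[N+:8][S-:4])c1` beside the first molecule: the ethyl group has become a formyl group. Where does that group sit? It stands on the aryl ring, meta to the ring carbon that holds C2. That is further off: it sits on no atom that gains a bond and next to none.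

So what would you expect from the structures alone? The forecaster reasoned that the occupied orbital of the vinyl ether would feed the empty orbital of the dipole. Anything that lowered that empty orbital should lower the barrier. The forecaster argued that formyl would drain density from the ring and from C2 by induction. Ethyl was expected to nudge the dipole the other way. The meta position should leave only that inductive pull. The forecaster expected the formyl member to have the lower barrier, by a small gap.

What follows is electronic energy at ωB97M-V/def2-TZVP on geometries from B3LYP-D3(BJ)/def2-SVP in the gas phase wherever nothing else is named, with each barrier counted from the separated molecules. As to the order of the two members, the blind forecast that the formyl member would have the lower barrier holds: the barrier in electronic energy above the separated molecules at ωB97M-V/def2-TZVP//B3LYP-D3(BJ)/def2-SVP in the gas phase for the formyl member, 8.3 kcal/mol, is lower than that for the ethyl member, 9.5 kcal/mol. The blind forecast of 1.0 kcal/mol for the gap by which the formyl member would lie below the other, both barriers taken in electronic energy above the separated molecules at ωB97M-V/def2-TZVP//B3LYP-D3(BJ)/def2-SVP in the gas phase, came out 0.2 kcal/mol too small, which counts as a hit. Read from the ethyl member's side, the barrier in electronic energy above the separated molecules at ωB97M-V/def2-TZVP//B3LYP-D3(BJ)/def2-SVP in the gas phase of the ethyl member lies 1.2 kcal/mol above that of the formyl member.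

What do the two transition states look like? By bond order is meant the Wiberg bond order in the IAO basis, by charge the IAO charge, at B3LYP-D3(BJ)/def2-SVP. Where does each stand on the path? The transition state is early in both members. C2 is the atom bearing the aryl ring. Now ask how far C2-C1 has come. Then ask the same of S4-C7, and look at the charges on the four atoms that close the new bonds. Bond by bond and atom by atom, the two members are about the same in the share of its change in bond order that C2-C1 has made, the share of its change in bond order that S4-C7 has made, the charge on C2, the charge on S4, the charge on C1 and the charge on C7, all at the transition state.

Where does the step end? With the ring closed, the reaction energy in electronic energy between the separate, relaxed molecules of the two sides at ωB97M-V/def2-TZVP//B3LYP-D3(BJ)/def2-SVP in the gas phase for the ethyl member, -50.0 kcal/mol, is higher than that for the formyl member, -52.3 kcal/mol.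

Finally, set beside that gap in the barriers the same pair of members once more: the barrier in electronic energy above the separated molecules at B3LYP-D3(BJ)/def2-SVP in the gas phase for the ethyl member, 4.1 kcal/mol, is higher than that for the formyl member, 2.9 kcal/mol.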